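Which bonds change when these two molecules meet, how high is the barrier, and how much does that figure depend on where it is quoted?

Let us read the drawing slowly: `COC(=O)C[C:6]#[N+:3][S-:7].C[C:2]#[C:4]C=O>>COC(=O)C[c:6]1[n:3][s:7][c:2](C)[c:4]1C=O`. Take the left-hand molecule, `COC(=O)C[C:6]#[N+:3][S-:7]`, from its reacting end. S7 is a terminal sulfur with a formal negative charge, and it is bonded to N3, which carries a formal positive charge. N3 is joined by a triple bond to C6. C6 in turn bears a methylene group, and that methylene carries a methyl ester group.

The second molecule, `C[C:2]#[C:4]C=O`, is a short alkyne. Its triple bond runs between C2 and C4. C2 bears a methyl group and C4 bears an aldehyde group, so the two ends of the triple bond carry different groups. Two ways of joining the molecules can be drawn from that, and the product as drawn names the one at hand.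

In `COC(=O)C[c:6]1[n:3][s:7][c:2](C)[c:4]1C=O`, C6 is bonded to C4 and S7 is bonded to C2. The ring of the product has five atoms: C6, N3, S7, C2 and C4. Each group stays where it was: the methylene with its ester on C6, the aldehyde on C4, the methyl on C2. The aldehyde-bearing C4 therefore stands between C6 and C2, and the methyl-bearing C2 stands next to S7. The new bonds are C6-C4 and S7-C2. C6-N3 and C4-C2 are triple bonds on the left and ring bonds on the right. The formal charges on N3 and S7 stand only on the left, and the product as drawn has none. All the atoms of both molecules end up in the product. These changes belong to one step, and the question now is how high its saddle point stands.

Energies are electronic, at B3LYP-D3(BJ)/def2-SVP; the barrier is counted from the complex of the two partners; each number in a solvent rests on single points at the gas-phase geometries and is set against the gas phase; 0.5 kcal/mol or less counts as about the same. For this step the calculation finds a barrier of 13.0 kcal/mol in the gas phase. In the conductor-like model acetonitrile raises the barrier by 1.1 kcal/mol and toluene raises it by 0.6 kcal/mol. In SMD acetonitrile raises the barrier by 1.5 kcal/mol and toluene raises it by 1.1 kcal/mol. The conductor-like model and SMD lie within 0.5 kcal/mol of each other in the barrier, for each solvent. Charges are IAO charges. The labelled atoms as drawn are C6, N3 and S7 of the three-atom unit and C2 and C4 of the alkyne, and the bonds that change at them are C6-C4 and S7-C2, which form, and C6-N3 and C4-C2, the triple bonds of the left side, which become ring bonds. Signs aside, the labelled atoms bear about as much charge at the transition state as at the reactant end of the path. Of every 100 steps computed alike whose labelled atoms bear about as much charge, signs aside, at the transition state, acetonitrile in the conductor-like model lowers the barrier in 51, leaves it about the same in 33 and raises it in 16: this step is one of the 16 with the higher barrier; in SMD acetonitrile raises this step's barrier.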